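`C[C@@H:5]1[CH:9]=[C:4](Cl)[CH2:8][C:3]1=[O:7]>>C/[CH:5]=[CH:9]/[C:4](Cl)=[CH2:8].[C-:3]#[O+:7]`

`C[C@H:5]1[CH:9]=[C:4](C=O)[CH2:8][C:3]1=[O:7]>>C/[CH:5]=[CH:9]/[C:4](C=O)=[CH2:8].[C-:3]#[O+:7]`

Read from left to right, both reactions drawn here are of one class: each is a cheletropic loss of carbon monoxide from a cyclic ketone to a diene.

The chloro member and the formyl member share the same ring: five carbons in the order C3, C5, C9, C4, C8. C3 is the ketone carbon, double-bonded to O7, and C9 and C4 carry the ring double bond. C5 holds a methyl group, and C8 is a methylene carbon. In both members, C5-C3 and C8-C3 break. The ring opens at these two bonds. C5-C9 rises to a double bond, C4-C8 rises to a double bond, C3-O7 rises to a triple bond, and C9-C4 drops to a single bond. The one change sits on C4: a chlorine atom in the chloro member, a formyl group in the formyl member. C4 is next to C8, an atom at a breaking bond, and has no breaking bond of its own. Each member gives carbon monoxide, from C3 and O7, and an open-chain diene that keeps its group on C4.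

Two barriers that lie 1.0 kcal/mol or less apart count as too close to call; both media use one set of geometries, optimised in the gas phase; the numbers compared are electronic energies at B3LYP-D3(BJ)/def2-SVP; a barrier means, for both members, the height above the reactant at its lowest located minimum.

The barriers in the gas phase are 51.6 kcal/mol for the chloro member and 49.6 kcal/mol for the formyl member; the formyl member's is the lower by 2.0 kcal/mol.

In a conductor-like polarizable continuum model of toluene the calculation gives 52.5 kcal/mol for the chloro member and 50.6 kcal/mol for the formyl member, a gap of 1.9 kcal/mol with the formyl member as the lower.

The chloro member's barrier moves by +0.9 kcal/mol from the gas phase to the conductor-like model of toluene, the formyl member's by +1.0 kcal/mol; the formyl member's barrier less the chloro member's makes a gap of -2.0 kcal/mol before the change and of -1.9 kcal/mol after, a move of 0.1 kcal/mol.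

With 320 pairs of 264 reactions of this class counted, barriers move by 1.1 kcal/mol in the median, gaps by 0.1 kcal/mol, each taken without its sign; in eight of ten pairs the gap moves by 0.3 kcal/mol at most; 131 of the pairs have a gap that is called in the gas phase: in the conductor-like model of toluene the order is kept in 122 of these, turned round in none and too close to call in 9; the count takes in this pair too.

As for a further pair of this class, take the gap in the gas phase as the estimate of the gap in the conductor-like model of toluene, usually to within 0.3 kcal/mol; the barriers themselves move at least twice as far: 1.1 kcal/mol in the median against 0.1 kcal/mol; these numbers leave aside how near the continuum model comes to the truth.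

Worked on this pair: a move of 0.1 kcal/mol, within the allowance of 0.3 kcal/mol; the pair's order holds: the formyl member has the lower barrier in the gas phase and in the conductor-like model of toluene.

How often such an estimate holds was counted on some computed cases of the class; for further cases it may hold less often.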